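`CO[c:7]1[cH:8][cH:1]o[cH:4]1.Fc1cc(F)cc([CH:5]=[O:6])c1`

Look first at the furan ring and at what sits on its carbons. C1 and C4 each carry a hydrogen and flank the ring oxygen, and the methoxy group stands on C7, right next to C4. In the other molecule C5 is the aldehyde carbon, it carries the difluorophenyl ring, and O6 is its oxygen. Here is the reaction as drawn: `CO[c:7]1[cH:8][cH:1]o[cH:4]1.Fc1cc(F)cc([CH:5]=[O:6])c1>>CO[C:7]1=[CH:8][C@@H:1]2O[C@H:4]1[O:6][C@@H:5]2c1cc(F)cc(F)c1`. As drawn, from left to right, this step is a hetero-Diels-Alder reaction of a diene with a heterodienophile. What has to change? Two bonds form, C1-C5 and C4-O6. C5-O6 drops to a single bond, and C8-C7 rises to a double bond. At the transition state the reacting atoms form a ring of six atoms, endo.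

What should you expect before any number? The forecaster reasoned that the furan ring must give up its stabilisation and that a carbonyl pi bond is stronger than an alkene pi bond. The forecaster expected a net release of energy from the step. The forecaster reasoned that the methoxy group and the fluorinated aldehyde should pair as donor and acceptor and that this should bring the barrier down from that of plain furan.

Before any number, the terms: here the level is ωB97M-V/def2-TZVP//B3LYP-D3(BJ)/def2-SVP in the gas phase, energies are told in electronic energy and a barrier is measured from the separated molecules, save where something else is named. For the saddle point the calculation gives a barrier of 22.7 kcal/mol above the separated molecules, in electronic energy at ωB97M-V/def2-TZVP//B3LYP-D3(BJ)/def2-SVP in the gas phase. As to the climb, the blind forecast of 24.0 kcal/mol for the barrier in electronic energy above the separated molecules at ωB97M-V/def2-TZVP//B3LYP-D3(BJ)/def2-SVP in the gas phase was 1.3 kcal/mol too high, which counts as a hit.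

But from where do you count? The two partners can start apart, or they can start in the complex they form. Start from the complex and you get a barrier of 30.1 kcal/mol above the complex of the two partners, in electronic energy at ωB97M-V/def2-TZVP//B3LYP-D3(BJ)/def2-SVP in the gas phase. How far apart do the two zeros lie? Counted from the complex of the two partners the barrier in electronic energy at B3LYP-D3(BJ)/def2-SVP in the gas phase is 9.8 kcal/mol higher than counted from the separated molecules. The depth of the complex is no sharp number here: in a double-zeta basis close partners borrow each other's basis functions, and that lowers both the complex and the transition state by a few kcal/mol against the separated molecules.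

Now keep the geometries and change the level. On the geometries optimised at B3LYP-D3(BJ)/def2-SVP, the saddle point's and those of the minima on both sides, the barrier in electronic energy above the separated molecules in the gas phase comes to 22.0 kcal/mol at B3LYP-D3(BJ)/def2-SVP, 20.6 kcal/mol at B3LYP-D3(BJ)/6-31G(d), 22.5 kcal/mol at M06-2X/6-311+G(d,p), 19.9 kcal/mol at PBE0-D3(BJ)/def2-TZVP and 22.7 kcal/mol at ωB97M-V/def2-TZVP. Against the geometry's own level, from B3LYP-D3(BJ)/def2-SVP to B3LYP-D3(BJ)/6-31G(d)//B3LYP-D3(BJ)/def2-SVP the barrier, counted from the separated molecules, falls by 1.4 kcal/mol; both barriers are in electronic energy in the gas phase. Next, from B3LYP-D3(BJ)/def2-SVP to M06-2X/6-311+G(d,p)//B3LYP-D3(BJ)/def2-SVP the barrier, counted from the separated molecules, moves by 0.5 kcal/mol: the two values count as about the same; both barriers are in electronic energy in the gas phase. And from B3LYP-D3(BJ)/def2-SVP to PBE0-D3(BJ)/def2-TZVP//B3LYP-D3(BJ)/def2-SVP the barrier, counted from the separated molecules, falls by 2.1 kcal/mol; both barriers are in electronic energy in the gas phase.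

What does a continuum solvent do? The barrier, counted from the separated molecules, moves by 0.3 kcal/mol on the way from the gas phase into a conductor-like polarizable continuum model of acetonitrile, at B3LYP-D3(BJ)/def2-SVP, in electronic energy: the two values count as about the same. Likewise, the barrier, counted from the separated molecules, moves by 0.3 kcal/mol on the way from the gas phase into the SMD (solvation model based on density) continuum model of acetonitrile, at B3LYP-D3(BJ)/def2-SVP, in electronic energy: the two values count as about the same. For the other solvent, the barrier, counted from the separated molecules, moves by 0.1 kcal/mol on the way from the gas phase into a conductor-like polarizable continuum model of toluene, at B3LYP-D3(BJ)/def2-SVP, in electronic energy: the two values count as about the same. And with its second model, the barrier, counted from the separated molecules, moves by 0.1 kcal/mol on the way from the gas phase into the SMD (solvation model based on density) continuum model of toluene, at B3LYP-D3(BJ)/def2-SVP, in electronic energy: the two values count as about the same.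

Where does the step lead? The minima show a 7.9 kcal/mol reaction energy between the minima at the two ends of the path, in electronic energy at ωB97M-V/def2-TZVP//B3LYP-D3(BJ)/def2-SVP in the gas phase. The same minima give a 15.8 kcal/mol reaction energy between the minima at the two ends of the path, in electronic energy at B3LYP-D3(BJ)/def2-SVP in the gas phase. The two sides show a -3.7 kcal/mol reaction energy between the separate, relaxed molecules of the two sides, in electronic energy at ωB97M-V/def2-TZVP//B3LYP-D3(BJ)/def2-SVP in the gas phase. The blind forecast of -6.0 kcal/mol for the reaction energy in electronic energy between the separate, relaxed molecules of the two sides at ωB97M-V/def2-TZVP//B3LYP-D3(BJ)/def2-SVP in the gas phase was 2.3 kcal/mol too low.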